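Which bonds have to be made and broken in `C[O:5][C:3](C)(CO)[N:6]=[C:2]=N>>[H]/N=[C:2](\[N:6]=[C:3](/C)CO)[O:5]C`? The bond C2-O5 has to form and the bond C3-O5 has to break, while the bonds C2-N6 and C3-N6 change their order.

A class means here the same pattern of bonds that form, break or change their order, between the same elements; its members are steps of two public data sets, computed anew.

What does the reactant hold at these atoms? The reactant is a carbodiimide. Its central carbon, C2, has two double bonds: one to N6 and one to a terminal nitrogen that carries a single hydrogen. N6 links this unit to C3, a carbon with four single bonds and no hydrogen. Those bonds go to N6, to O5, to a methyl group and to a hydroxymethyl group. O5 is an ether oxygen, bonded to C3 and to a methyl carbon, and so belongs to a methoxy group.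

Where does O5 go? It goes to C2 and takes its methyl group along. C3-O5 breaks and C2-O5 forms, so the methoxy group passes from C3 to C2, across N6.

What becomes of the bonds to N6? C2-N6 drops to a single bond, and C3-N6 rises to a double bond.

What is new in the product, `[H]/N=[C:2](\[N:6]=[C:3](/C)CO)[O:5]C`? C3 now bears N6 by a double bond, beside its methyl and hydroxymethyl groups. C2 now bears the methoxy group, N6 and the terminal nitrogen, and that nitrogen still has its double bond to C2 and its hydrogen.

What shape do the reacting atoms take on the way? At the saddle point, O5, C2, N6 and C3 form a ring of four atoms.

Electronic energies in the gas phase, barriers from the minimum at the reactant end of the path; both levels on geometries from B3LYP-D3(BJ)/def2-SVP. -3.7 kcal/mol: by so much this step's barrier moves from M06-2X/def2-TZVP, 45.7 kcal/mol, to ωB97M-V/def2-TZVP, 42.0 kcal/mol. Of its class 72 steps are computed alike: for them that move has a median of -3.7 kcal/mol, and eight of ten lie between -4.5 kcal/mol and -2.5 kcal/mol: this step lies inside that span. For a next step of this class computed alike: add the class's median to the barrier at M06-2X/def2-TZVP and allow for 1.2 kcal/mol: in eight of ten or more of these steps the sum lay that near the barrier at ωB97M-V/def2-TZVP. For this step the sum is 42.0 kcal/mol and the barrier at ωB97M-V/def2-TZVP 42.0 kcal/mol: 0.0 kcal/mol apart, within the allowance; with nothing added the two barriers lie 3.7 kcal/mol apart; this step is itself among the 72 steps counted.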